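The forecaster had before it only the two drawn structures, `Cn1ccc(N)c1` and `C[NH+]1[C-]=CC(N)=C1`, the bonds that change, and the method to be applied; no energy, length or frequency from the calculation was available to it. What the drawings show is plain enough. In `C[n:8]1cc(N)[cH:9][cH:5]1>>C[NH+:8]1C=C(N)[CH:9]=[C-:5]1` the hydrogen H5 leaves the ring carbon C5 and arrives on the neighbouring ring nitrogen N8, which already carries a methyl group. C5-H5 breaks and N8-H5 forms. The nitrogen is drawn with a positive formal charge in the product and C5 with a negative one. C5 and N8 are bonded to each other, so the three reacting atoms make a ring of three at the transition state. An amino group sits on a ring carbon away from the reacting atoms.

From this the forecaster reasoned that H5 would have to bridge C5 and N8 in a tight three-centre arrangement. It reasoned that binding H5 should take the nitrogen lone pair out of the ring's pi system, and that the electrons left on C5 would lie in an in-plane orbital unable to spread into the ring. The forecaster concluded that the product should be costly to reach, and that the barrier should lie above that cost again. The amino and methyl groups were expected to matter hardly at all for the barrier. The forecaster inferred that the transition state should resemble the product. It expected the bond from carbon to hydrogen to be stretched considerably, and it expected the hydrogen to stand somewhat closer to nitrogen than to carbon.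

Geometry comes before energy. At the saddle point the calculation gives N8-H5 at 1.20 Å and C5-H5 at 1.40 Å at the transition state, to be set beside C5-H5 at 1.09 Å at the reactant end of the path and N8-H5 at 1.03 Å at the product end of the path. The saddle point carries a single imaginary frequency of 1439i cm-1, and the path has a single stage. For the electronic side a convention is needed: by bond order is meant the Wiberg bond order in the IAO basis, by charge the IAO charge, at B3LYP-D3(BJ)/def2-SVP. On that footing, N8-H5 stands at 57% of its change in bond order at the transition state, and C5-H5 stands at 62% of its change in bond order. The calculation also gives a charge of -0.10 e on C5 at the reactant end of the path and a charge of -0.32 e on C5 at the transition state.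

The question of height remains, and here energies are given in electronic energy at M06-2X/def2-TZVP//B3LYP-D3(BJ)/def2-SVP in the gas phase, unless something else is named, and a barrier is counted from the minimum at the reactant end of the path. The calculation gives a barrier of 83.3 kcal/mol in electronic energy above the minimum at the reactant end of the path at M06-2X/def2-TZVP//B3LYP-D3(BJ)/def2-SVP in the gas phase. The product end of the path is reached with a reaction energy of 68.0 kcal/mol in electronic energy between the minima at the two ends of the path at M06-2X/def2-TZVP//B3LYP-D3(BJ)/def2-SVP in the gas phase.

The guesses can now be taken one at a time. On the forming bond, the blind forecast of 1.28 Å for N8-H5 at the transition state came out 0.08 Å too long, which counts as a hit. On the breaking bond, the forecast of 1.38 Å for C5-H5 came out 0.02 Å too short, which counts as a hit. As to where the saddle point lies along the path, the blind forecast that the transition state would be late does not hold: the saddle point is central. As to the height, the blind forecast of 78.0 kcal/mol for the barrier in electronic energy above the minimum at the reactant end of the path at M06-2X/def2-TZVP//B3LYP-D3(BJ)/def2-SVP in the gas phase came out 5.3 kcal/mol too low.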